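Start with what is drawn. The reactant `C[c:7]1[nH][n:8][c:4](N)[c:1]1O` is a five-membered ring holding two neighbouring nitrogens. C7 bears the methyl group and is bonded to the ring nitrogen that carries the hydrogen. On the other side of that nitrogen sits N8. N8 is bonded to C4, which bears the amino group, and C4 is bonded to C1, which bears the hydroxyl group. C1 is joined to C7 and so completes the ring. In the product `C[C@:7]12N[N:8]1[C:4](N)=[C:1]2O` a new bond C7-N8 forms across the ring. It makes a three-membered ring of C7, N8 and the nitrogen with the hydrogen, fused to a four-membered ring of C7, N8, C4 and C1. C7 ends with four single bonds. The double bond is drawn between C1 and C4, still flanked by the amino and hydroxyl groups.

What would one make of this from the drawings alone? The forecaster reasoned that the flat delocalised ring would give up all of its stabilisation while two small rings are built at once. It reasoned that the lone pair on N8 would have to turn toward C7, and that the double bond at C7 would have to move over between C1 and C4. The forecaster thought that the amino, hydroxyl and methyl groups would open no easier route. It therefore expected a very high barrier and a strongly uphill step. The forecaster inferred that the transition state should look like the bicyclic product. Since only a single bond is made, it expected the whole change to happen in one motion.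

Now to the calculated path. For the energies, what follows is electronic energy at B3LYP-D3(BJ)/def2-SVP in the gas phase wherever nothing else is named, with each barrier counted from the minimum at the reactant end of the path. For the bonds, the bond orders are of Wiberg's kind, in the IAO basis. The top of the path gives a barrier of 103.0 kcal/mol in electronic energy above the minimum at the reactant end of the path at B3LYP-D3(BJ)/def2-SVP in the gas phase. Beside it the calculation gives a barrier of 98.3 kcal/mol in electronic energy above the minimum at the reactant end of the path at ωB97M-V/def2-TZVP//B3LYP-D3(BJ)/def2-SVP in the gas phase. On the height: the blind forecast of 72.0 kcal/mol for the barrier in electronic energy above the minimum at the reactant end of the path at B3LYP-D3(BJ)/def2-SVP in the gas phase came out 31.0 kcal/mol too low.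

Where on the path does that top lie? According to the calculation, the transition state comes at 24% of the stretch of the path in which the bonds change. On its position: the blind forecast that the transition state would be late does not hold: judged by how far the bond changes have come, the transition state is early.

Past the top, the thing to watch is the distance across the ring between the methyl-bearing carbon and N8. The calculation finds that at 50% of the stretch of the path in which the bonds change the electronic energy at B3LYP-D3(BJ)/def2-SVP in the gas phase is 99.6 kcal/mol above the minimum at the reactant end of the path, with C7-N8 at 1.78 Å (bond order 0.69). Next, look at the same contact where the bond changes are about to finish, and at the energy the bicycle still holds there. The calculation finds that at 98% of that stretch the energy is 87.6 kcal/mol, with C7-N8 at 1.56 Å (bond order 0.88).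

How is the change spread along the way? On that question, the blind forecast that the path would run in one stage holds: along the path the bonds change in one stage.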